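Student: In `[H]/N=C(\N)NC(N)=O`, which bonds change on the way to `N=C(N)N` and `N=C=O`, and how high is the climb?

Tutor: Let us begin with what the drawing shows, using the labelled form `[H]/N=[C:5](\N)[NH:2][C:1](=O)[NH2:6]`. C1 is a carbonyl carbon. It carries an oxygen, the amino nitrogen N6 and the bridging nitrogen N2. N2 bears one hydrogen and links C1 to C5. C5 in turn carries an imine nitrogen and an amino group of its own. In the products, C5 has N6 as its new partner and C1 keeps only its oxygen and N2. So C5-N6 forms, while N2-C5 breaks and C1-N6 breaks. No hydrogen changes its place. The four reacting atoms C1, N2, C5 and N6 form a ring of four atoms at the transition state.

What would one expect from these structures alone? The forecaster pictured the lone pair of N6 attacking C5. It reasoned that the imine nitrogen on C5 could take up developing negative charge, but that N6 should be a poor nucleophile since its lone pair was thought to be shared with the carbonyl group. The forecaster thought that the new bond to C5 would be built up at the start, and that only then would the two old bonds lengthen. From this it expected C5-N6 to change before C1-N6, and it expected a path in two stages across one saddle. The forecaster argued that the small ring and the loss of conjugation in both parts of the molecule would make the shift costly, and it guessed its barrier accordingly. It also assumed that the products would lie above the reactant, so the transition state should be late.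

Now we walk along the computed path. Two conventions come at the outset: the level is B3LYP-D3(BJ)/def2-SVP in the gas phase and the energies are given in electronic energy, unless something else is named; a barrier is counted from the minimum at the reactant end of the path. Further, charges are IAO charges and bond orders are Wiberg bond orders in the IAO basis.

The place to look at is the top of the path, where all three bonds that form or break can be compared side by side: 44% into the stretch of the path in which the bonds change, the electronic energy at B3LYP-D3(BJ)/def2-SVP in the gas phase stands at 66.7 kcal/mol above the minimum at the reactant end of the path; C5-N6 is 1.71 Å long (bond order 0.60), N2-C5 is 1.72 Å long (0.58), C1-N6 is 1.52 Å long (0.81). For the climb the calculation finds a barrier in electronic energy above the minimum at the reactant end of the path at B3LYP-D3(BJ)/def2-SVP in the gas phase that comes to 66.7 kcal/mol. A second energy evaluation on the same geometries yields a barrier in electronic energy above the minimum at the reactant end of the path at ωB97M-V/def2-TZVP//B3LYP-D3(BJ)/def2-SVP in the gas phase that comes to 64.5 kcal/mol. On the height of the climb, the blind forecast of 50.0 kcal/mol for the barrier in electronic energy above the minimum at the reactant end of the path at B3LYP-D3(BJ)/def2-SVP in the gas phase came out 16.7 kcal/mol too low.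

Where does this summit stand among the bond changes? The blind forecast that the transition state would be late does not hold: judged by how far the bond changes have come, the transition state is central.

Next, look beyond the summit at what has become of the link from N2 to C5, and at how N6 is still attached to C1: 75% into the stretch of the path in which the bonds change, the electronic energy at B3LYP-D3(BJ)/def2-SVP in the gas phase stands at 41.6 kcal/mol above the minimum at the reactant end of the path; C5-N6 is 1.46 Å long (bond order 0.94), N2-C5 is 2.37 Å long (0.04), C1-N6 is 1.76 Å long (0.51).

Do the bonds change one after the other? Concerning the sequence, the blind forecast that C5-N6 would change before C1-N6 along the path holds: along the path C5-N6 changes before C1-N6. As to the overall shape of the path, the forecast that the path would run in two stages does not hold: the path runs in one stage.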